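In the reaction as drawn, `C[N-:8][N+:2]#[C:1]C(F)(F)F.C1CC[C:9](=[O:6])C1>>C[N:8]1[N:2]=[C:1](C(F)(F)F)[O:6][C:9]12CCCC2`, a trifluoromethyl group sits on C1 and a methyl group on N8. As drawn, from left to right, this step is a 1,3-dipolar cycloaddition of a nitrile imine to a carbonyl group.

The nitrile imine `C[N-:8][N+:2]#[C:1]C(F)(F)F` presents a chain of three atoms: N8, N2 and C1. N8 bears the methyl group and a formal negative charge. N2, joined to N8 and triply bonded to C1, bears a formal positive charge and carries no substituent. C1 bears the trifluoromethyl group as its one substituent. The partner `[O:6]=[C:9]1CCCC1` is a ketone built on a five-membered carbocycle: the carbonyl carbon C9 carries O6 by a double bond and stands between two methylene groups of the ring. No hydrogen sits on any of the reacting atoms.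

Two bonds form, each joining one end of the chain to one end of the carbonyl group. C1-O6 forms at the carbon end of the chain, and N8-C9 forms at its nitrogen end. O6-C9 drops to a single bond, and C1-N2, drawn triple in the reactant, is drawn double in the product. At the saddle point the reacting atoms form a ring of five atoms.

The product `C[N:8]1[N:2]=[C:1](C(F)(F)F)[O:6][C:9]12CCCC2` is neutral and holds a new five-membered ring of N8, N2, C1, O6 and C9. C9 is now a spiro centre shared by that ring and the carbocycle, bearing O6 and N8 beside its two methylene neighbours. C1 bears the trifluoromethyl group, O6 and a double bond to N2, and N8 bears the methyl group, N2 and C9.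

Gas phase, electronic energies, barriers from the separated molecules; the geometries come from B3LYP-D3(BJ)/def2-SVP. 5.2 kcal/mol at B3LYP-D3(BJ)/def2-SVP, 9.9 kcal/mol at B3LYP-D3(BJ)/def2-TZVP: this step's barrier moves by +4.7 kcal/mol between the two. That move has a median of +2.9 kcal/mol in its class (35 steps computed alike) and runs from +2.4 kcal/mol to +4.7 kcal/mol in eight of ten: this step lies at the upper edge of that span. Add the class's median to a barrier at B3LYP-D3(BJ)/def2-SVP: in eight of ten or more of these steps the sum lay within 1.8 kcal/mol of the barrier at B3LYP-D3(BJ)/def2-TZVP; on a next step of the class allow for as much. This step's own sum, 8.1 kcal/mol, misses its barrier at B3LYP-D3(BJ)/def2-TZVP by 1.8 kcal/mol: within the allowance; with nothing added the two barriers lie 4.7 kcal/mol apart; this step is one of the 35 steps counted.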